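`COC(OC)[CH2:5][CH2:4][S@+:3](C)[CH2-:6]`

The question is which bonds change in this step, between which atoms, and what the calculation gives for its barrier. In the reactant, S3 bears a formal positive charge and three carbon groups: a methyl group, the methylene C6 with its formal negative charge, and C4, a methylene of the chain. C5, next to C4, carries H5, a second hydrogen and a carbon with two methoxy groups. The reaction as drawn is `COC(OC)[CH2:5][CH2:4][S@+:3](C)[CH2-:6]>>C[S:3][CH3:6].COC(OC)[CH:5]=[CH2:4]`. As drawn, from left to right, this step is an alpha',beta elimination of a free sulfonium ylide over five centres, the ylide carbon taking the beta hydrogen, giving an alkene and a sulfide. The reactant is a sulfonium ylide, neutral overall, with its two formal charges on the bonded atoms S3 and C6. H5 passes from C5 to C6: the H5-C5 bond breaks, the H5-C6 bond forms, and C6 becomes a methyl group. The C4-S3 bond breaks, and S3 ends as the uncharged sulfur of dimethyl sulfide. C5-C4 rises to a double bond. In the alkene, C4 is the terminal methylene and C5 bears one hydrogen and the carbon with the two methoxy groups. A solvent model enters by single points alone, on the geometries optimised in the gas phase; barriers are heights above the reactant at its lowest located minimum; the level is B3LYP-D3(BJ)/def2-SVP throughout, and the kind of energy is electronic. This step's barrier is 10.9 kcal/mol in the gas phase and 11.8 kcal/mol in a conductor-like polarizable continuum model of acetonitrile; that makes a shift of +0.9 kcal/mol. With 62 steps of this class counted, a median shift of +1.2 kcal/mol is found, and a span of +0.3 kcal/mol to +2.2 kcal/mol for eight of ten; this step, itself counted, lies within that span. If a further step of this class is in question, the estimate of the barrier in the conductor-like model of acetonitrile is the value in the gas phase plus 1.2 kcal/mol; the margin that goes with the estimate is 1.0 kcal/mol (so far does the span reach from its median); that margin is on the change of medium alone; with 1.0 kcal/mol of margin on 1.2 kcal/mol, eight cases of ten share the sign of the shift, while its size runs from +0.3 kcal/mol to +2.2 kcal/mol: which way is settled, how far is not. Worked through for this step, 10.9 kcal/mol plus 1.2 kcal/mol equals 12.1 kcal/mol; in the conductor-like model of acetonitrile the calculation finds 11.8 kcal/mol, so that 0.3 kcal/mol lies between the two, inside the margin; with nothing added the gap would be 0.9 kcal/mol. On the same geometries the more reliable ωB97M-V/def2-TZVP gives this step a gas-phase barrier of 19.7 kcal/mol.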